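Read as drawn, `CC[C:1](=[O:8])[Si:5](C)(C)C>>CC[C:1][O:8][Si:5](C)(C)C` places two groups on the carbonyl carbon C1: an ethyl group and a trimethylsilyl group. As drawn, from left to right, this step is a 1,2-shift of silicon from carbon to oxygen in an acylsilane.

The reactant is a single neutral molecule of eight heavy atoms: six carbons, one oxygen and one silicon. It is open-chain, and neither side of the reaction holds a ring as drawn. C1 has three neighbours: the methylene carbon of the ethyl group, the oxygen O8 and the silicon Si5. Counting the double bond to O8 as two, C1 carries four bonds and bears no hydrogen. O8 is bonded to C1 alone and carries no other substituent. Si5 has four neighbours: C1 and the three methyl carbons of the trimethylsilyl group. Si5 and O8 are therefore both attached to C1, and C1, O8 and Si5 are the three reacting atoms. No formal charge stands on any atom of the drawn reactant.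

One bond forms, one breaks and one changes its order. Si5-C1 breaks. Si5-O8 forms in the same step. C1-O8 drops to a single bond. The ethyl group stays bonded to C1, and the three methyl groups stay bonded to Si5. Both sides of the reaction hold the same atoms, so the two species are isomers.

What is new in the product, `CC[C:1][O:8][Si:5](C)(C)C`, is the silicon-oxygen bond: O8 now bears C1 and Si5, and Si5 bears O8 and the three methyl groups. C1 now bears the ethyl group and O8 and carries two bonds, which makes it a neutral divalent carbon, a carbene centre as drawn.

B3LYP-D3(BJ)/def2-SVP, gas phase, for energies, geometries and harmonic frequencies alike; in this class one molecule passes through the saddle point, and both barriers count from the reactant at its lowest located minimum. Vibrations keep half a quantum each even at absolute zero: the zero-point energy; its change on the way to the saddle point goes into the barrier. 37.8 kcal/mol in electronic energy, 36.7 kcal/mol with zero-point energy: a correction of -1.1 kcal/mol. In the 81 reactions counted for this class the median correction is -0.7 kcal/mol, four in five from -1.1 kcal/mol to -0.4 kcal/mol. A margin of 0.4 kcal/mol around the electronic barrier less 0.7 kcal/mol took in at least four in five of these reactions: keep it for a further reaction. 37.8 kcal/mol less 0.7 kcal/mol leaves 37.1 kcal/mol; computed: 36.7 kcal/mol; the gap, 0.4 kcal/mol, lies inside the margin. On the same geometries the more reliable ωB97M-V/def2-TZVP gives this step an electronic barrier of 30.7 kcal/mol.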